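`CC(C)(C)/[CH:5]=[CH:6]/[CH2:8][N+:3](C)(C)[O-:2]>>CC(C)(C)[C@H:5]([CH:6]=[CH2:8])[O:2][N:3](C)C`

`C[N+:3](C)([O-:2])[CH2:8]/[CH:6]=[CH:5]/c1ccncc1>>C[N:3](C)[O:2][C@H:5](c1ccncc1)[CH:6]=[CH2:8]`

Taken from left to right as drawn, the one reaction is a [2,3]-Meisenheimer rearrangement of an allylic amine oxide and so is the other.

One group is all that separates the two reactions: the tert-butyl member has a tert-butyl group on C5, and the 4-pyridyl member has a 4-pyridyl ring there, joined to C5 through the ring carbon opposite the ring nitrogen. On the left-hand side of each reaction stands an amine oxide: N3 has a formal positive charge and is bonded to O2, which has a formal negative charge, and to the methylene carbon C8. C8 is bonded to C6, and C6 is double-bonded to C5. On the right-hand side stands a neutral molecule in which O2 links N3 to C5, and C6 and C8 form a vinyl unit on C5, with C8 as its terminal methylene. For both members, the right-hand side has a new C5-O2 bond and C8-N3 is lost. C5-C6 drops to a single bond, and C6-C8 rises to a double bond. The changed group therefore stands on an atom whose bonds change: an alkene carbon on the left-hand side, the carbon bonded to O2 on the right-hand side.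

Either member's reaction energy is a difference between the reactant and the product, each at its lowest located minimum: right-hand side less left-hand side; reactants and products keep their gas-phase structures, and the solvent model is applied to these in a single-point calculation; the four reaction energies are electronic energies, computed at B3LYP-D3(BJ)/def2-SVP; lower means further towards the negative; at 1.0 kcal/mol or less apart, two reaction energies are too close to call.

In the gas phase, -16.0 kcal/mol is computed as the reaction energy of the tert-butyl member, -12.8 kcal/mol as that of the 4-pyridyl member, so that the tert-butyl member lies 3.2 kcal/mol lower.

In a conductor-like polarizable continuum model of toluene the reaction energy of the tert-butyl member is -11.7 kcal/mol and that of the 4-pyridyl member -8.7 kcal/mol; the tert-butyl member's reaction energy is the lower of the two, by 3.0 kcal/mol.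

Run the 4-pyridyl member's reaction forwards and the tert-butyl member's backwards, on paper: the energy of that exchange is the 4-pyridyl member's reaction energy less the tert-butyl member's.

As the medium changes, the tert-butyl member's reaction energy shifts by +4.3 kcal/mol, the 4-pyridyl member's by +4.1 kcal/mol; the difference was +3.2 kcal/mol and becomes +3.0 kcal/mol: a change of 0.2 kcal/mol.

In this class, where 40 pairs of 31 reactions are counted, by size, reaction energies shift by 4.0 kcal/mol in the median and differences change by 0.4 kcal/mol; eight in ten differences change by no more than 0.6 kcal/mol; of 22 pairs with a lower member in the gas phase, that member is still the lower in the conductor-like model of toluene in 20, the other one in none, and the call is too close in 2; that count includes this pair.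

Given a further pair from this class, the difference in the gas phase is kept as the estimate in the conductor-like model of toluene, with 0.6 kcal/mol either way covering eight cases out of ten; in 20 of the 22 ranked pairs the lower member stays the same; one reaction energy alone shifts by 4.0 kcal/mol in the median, at least double the 0.4 kcal/mol of a difference; whether the continuum model is right in itself, these counts do not say.

For this pair the rule is off by 0.2 kcal/mol, a miss within the 0.6 kcal/mol that covers eight pairs in ten; and the tert-butyl member keeps the lower reaction energy from the gas phase to the conductor-like model of toluene.

How often such an estimate holds was counted on some computed cases of the class; for further cases it may hold less often.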